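In `N#Cc1ccc([N+:5]([CH-:9][CH:3]=[CH2:8])=[CH2:7])cc1>>N#Cc1ccc([N:5]2[CH:9]=[CH:3][CH2:8][CH2:7]2)cc1` one bond has to be made, C7-C8, and no bond breaks outright: C9-C3 rises to a double bond, while N5-C7 and C3-C8 each drop to a single bond.

As drawn, from left to right, this step is a 1,5-electrocyclisation of a C-vinyl azomethine ylide.

What is the molecule on the left? It is neutral overall and carries two formal charges, a plus on N5 and a minus on C9. N5 is double-bonded to C7, a methylene end, and single-bonded to C9. C9 is joined to C3, and C3 is double-bonded to C8, the second methylene end. The chain of bonds therefore runs C7, N5, C9, C3, C8, with a methylene group at each terminus.

What is the molecule on the right? It has a five-membered ring, built from N5, C9, C3, C8 and C7: one nitrogen and four carbons. The ring holds one double bond, C9-C3, and C9 stands directly on N5. C8 and C7 are saturated ring carbons joined by the new bond. The formal charges of the left-hand structure are gone, and N5 has three single bonds.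

Which groups sit on the reacting atoms? N5 bears a para-cyanophenyl group on both sides of the reaction: a benzene ring attached through one of its carbons, with the cyano group on the ring carbon opposite that point of attachment. No group other than hydrogen sits on any of the four carbons C7, C8, C3 and C9. The benzene ring and the cyano group keep the same connections from left to right, and none of their bonds stands among those that change.

Does any hydrogen move? Each atom keeps its hydrogens: C7 and C8 carry two each on both sides, and C9 and C3 carry one each on both sides.

Which atoms acquire a new neighbour? C7 and C8 do, each through the other. N5, C9 and C3 keep the neighbours that they have on the left, and what alters around them is the order of their bonds.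

How far a bond has come means the share that it has made of its change in Wiberg bond order between the path's two ends; energies are electronic, at B3LYP-D3(BJ)/def2-SVP, in the gas phase, counted from the minimum at the reactant end of the path.

The step has a barrier of 8.1 kcal/mol and a reaction energy of -46.6 kcal/mol.

At the saddle point C7-C8 measures 2.51 Å (bond order 0.43).

30%: so far the forming bond has come at the saddle point; over 95 steps of the class, computed alike, the median is 31%, and the middle eight tenths run from 30% to 33%: this step lies at the lower edge of that span, within a point of its end.

Cut in two at their median reaction energy, -40.9 kcal/mol, these steps stand so: the more downhill half has its saddle points at a median of 31%, the other half at 32%: within a point of each other: in this class the two halves do not part; this step is of the more downhill half.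

Over 154 classes computed alike the classes' saddle points lie at a median of 26% in the most downhill third of the classes, by their median reaction energies (-108.0 kcal/mol to -35.0 kcal/mol), of 39% in the middle third and of 51% in the third at the uphill end (-10.0 kcal/mol to +38.3 kcal/mol); this step's class, at -40.9 kcal/mol, stands in the first third; for related steps textbooks know this direction, the more downhill the earlier the saddle point, as the Hammond postulate.

A next step of this step's class has 2 points to allow for around the class's median: eight of ten or more of its steps keep within that.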